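Notes to self on the vinyl shift in `C=[CH:3][CH:7]([OH:2])C(C)(C)[C:1](C)=[O:5]`. The reacting atoms make a ring of six at the transition state. Going round it: C3, C7, O2, H2, O5, C1, and closing from C1 to C3. With labels the reactant is `C=[CH:3][CH:7](C(C)(C)[C:1](C)=[O:5])[OH:2]` and the product is `C=[CH:3][C:1](C)(C(C)(C)[CH:7]=[O:2])[OH:5]`.

What the drawings say. C3 is the inner carbon of the vinyl group. In the reactant it sits on C7, the carbon that carries the hydroxyl group O2-H2. C1 is the ketone carbon, with a methyl group and O5 on it. A quaternary carbon with two methyl groups joins C7 and C1 and stays as it is. In the product the vinyl group sits on C1, the former H2 sits on O5, and C7 has become an aldehyde carbon.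

So four bonds are made or lost. C1-C3 forms. O5-H2 forms. C7-C3 breaks. O2-H2 breaks. Beside these, C7-O2 rises to a double bond and C1-O5 drops to a single bond.

Questions to carry along the path. Where in the stretch of bond changes does the transition state lie? Does H2 leave O2 as it arrives at O5, or is there a gap between the two events? How high is the top? Where do the four bonds stand when the stretch is over?

Conventions, once: bond orders are Wiberg bond orders in the IAO basis and charges are IAO charges. Also, energies are given in electronic energy at B3LYP-D3(BJ)/def2-SVP in the gas phase, unless something else is named, and a barrier is counted from the minimum at the reactant end of the path.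

Start at a point toward the reactant side and look at two things: the distance from H2 to each oxygen, and the distance from C3 to each of its two carbon partners. There, 25% into the stretch of the path in which the bonds change, the electronic energy at B3LYP-D3(BJ)/def2-SVP in the gas phase stands at 39.1 kcal/mol above the minimum at the reactant end of the path; C1-C3 is 2.19 Å long (bond order 0.14), O5-H2 is 1.49 Å long (0.18), C7-C3 is 1.78 Å long (0.81), O2-H2 is 1.01 Å long (0.68).

Next thing to check is the proton by itself, with its two oxygen partners. On this the calculation is clear: along the path O2-H2 and O5-H2 change together. The crossing points are these: O2-H2 is half changed at 38% of the stretch of the path in which the bonds change, and O5-H2 is half changed at 38% of that stretch.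

Now the top of the path. For its position, the transition state lies at 47% of that stretch. Its height comes out as a 58.5 kcal/mol barrier in electronic energy above the minimum at the reactant end of the path at B3LYP-D3(BJ)/def2-SVP in the gas phase. A single point on the same geometry yields a 62.0 kcal/mol barrier in electronic energy above the minimum at the reactant end of the path at ωB97M-V/def2-TZVP//B3LYP-D3(BJ)/def2-SVP in the gas phase.

Past the top, the things to watch are again C3 between its two carbons and H2 between its two oxygens, this time at the product end of the stretch. At that end, 100% into the stretch of the path in which the bonds change, the electronic energy at B3LYP-D3(BJ)/def2-SVP in the gas phase stands at 24.9 kcal/mol above the minimum at the reactant end of the path; C1-C3 is 1.63 Å long (bond order 0.91), O5-H2 is 0.98 Å long (0.77), C7-C3 is 2.31 Å long (0.06), O2-H2 is 1.74 Å long (0.09).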